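Two bonds have to be made in `COc1cccc([C:4](=[O:5])[CH:3]=[C:9]=[O:2])c1.C[C:7]#[CH:10]>>COc1cccc(-[c:4]2[o:5][c:7](C)[cH:10][c:9](=[O:2])[cH:3]2)c1`: O5-C7 and C9-C10. Neither partner loses an atom, and no bond is drawn as broken outright. The rest of the change lies in the drawn multiple bonds: O5-C4 drops to a single bond, C4-C3 rises to a double bond, and C3-C9 drops to a single bond. C7-C10, the triple bond of the alkyne, becomes a double bond of the new ring. In `COc1cccc([C:4](=[O:5])[CH:3]=[C:9]=[O:2])c1`, C4 carries O5 and the aryl group with its methoxy substituent, C3 links C4 to C9, and C9 carries O2. In `[CH:10]#[C:7]C`, C7 bears the methyl group and C10 bears a hydrogen. The chain O5, C4, C3, C9 is closed by the pair C7 and C10, so O5 ends between C4 and C7, and C9 ends between C3 and C10, still bonded to O2. The product `COc1cccc(-[c:4]2[cH:3][c:9](=[O:2])[cH:10][c:7](C)[o:5]2)c1` holds a six-membered ring with one oxygen atom in it, and C9 stands opposite O5 in that ring.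

The step drawn here, read from left to right, is a [4+2] cycloaddition of an alpha-oxoketene with an alkyne to a 4H-pyran-4-one.

The two new bonds are the ones to follow along the path. Charges are IAO charges and bond orders are Wiberg bond orders in the IAO basis. Unless something else is named, an energy here is an electronic energy at B3LYP-D3(BJ)/def2-SVP in the gas phase, and a barrier is counted from the complex of the two partners. The atoms to look at are O5 with C7, and C9 with C10. 1% into the stretch of the path in which the bonds change, the electronic energy at B3LYP-D3(BJ)/def2-SVP in the gas phase stands at 11.6 kcal/mol above the complex of the two partners; O5-C7 is 2.54 Å long (bond order 0.02), C9-C10 is 2.44 Å long (0.09).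

How high is the barrier? The calculation gives an 18.1 kcal/mol barrier in electronic energy above the complex of the two partners at B3LYP-D3(BJ)/def2-SVP in the gas phase. Beside it stands a 24.2 kcal/mol barrier in electronic energy above the complex of the two partners at ωB97M-V/def2-TZVP//B3LYP-D3(BJ)/def2-SVP in the gas phase. Where does the transition state lie? The transition state lies at 31% of the stretch of the path in which the bonds change, and judged by how far the bond changes have come, the transition state is early. Which of the two new bonds has come further at that point? At the transition state, C9-C10 is further along than O5-C7. Do C9-C10 and O5-C7 change together, or one after the other? Along the path C9-C10 changes before O5-C7. In numbers, C9-C10 reaches half of its change at 40% of the stretch of the path in which the bonds change, and O5-C7 reaches half of its change at 63% of that stretch. The path has a single stage.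

The atoms to look at next are again O5 and C7, with C9 and C10 beside them. 76% into the stretch of the path in which the bonds change, the electronic energy at B3LYP-D3(BJ)/def2-SVP in the gas phase stands at 11.5 kcal/mol below the complex of the two partners; O5-C7 is 1.82 Å long (bond order 0.71), C9-C10 is 1.54 Å long (0.95). At 76% of that stretch the path is not yet at its end: the energy there lies 46.0 kcal/mol above the minimum at the product end of the path. The step as drawn comes with a -57.5 kcal/mol reaction energy in electronic energy between the minima at the two ends of the path at B3LYP-D3(BJ)/def2-SVP in the gas phase.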